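What has to happen to the bonds in `C[C:4](=[O:6])[C@H:3](C(F)F)[SiH3:5]>>C/[C:4]([O:6][SiH3:5])=[CH:3]/C(F)F`, and what stands on each side of it?

Si5-O6 has to form and Si5-C3 has to break. As drawn, from left to right, this step is a 1,3-shift of a silyl group from carbon to oxygen. The left side is a ketone: C4 carries a methyl group and a double bond to O6, and its third bond runs to C3. C3 is a stereocentre with four different partners: C4, Si5, one hydrogen and a difluoromethyl group. Si5 carries three hydrogens. The right side is a silyl enol ether. There C3-C4 rises to a double bond and C4-O6 drops to a single bond. O6 links C4 to the silicon through two single bonds. C3 has three partners, and the stereocentre of the left side is gone. Across the double bond, as drawn, the methyl group on C4 stands trans to the difluoromethyl group on C3, and O6 stands cis to it.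

All energies are electronic energies in the gas phase; by reaction energy is meant the difference between the reactant and the product, each at its lowest located minimum; one set of geometries, optimised at B3LYP-D3(BJ)/def2-SVP, serves both levels. This step's reaction energy is -5.0 kcal/mol at B3LYP-D3(BJ)/def2-SVP and -9.2 kcal/mol at B3LYP-D3(BJ)/def2-TZVP: a shift of -4.2 kcal/mol. Within the class, over 203 counted steps, the same change of level shifts the reaction energy by -2.5 kcal/mol in the median, by -3.3 kcal/mol to -1.8 kcal/mol in eight of ten; this step is among those counted and lies under that span. With a further step of this class in hand, take 2.5 kcal/mol off its reaction energy at B3LYP-D3(BJ)/def2-SVP to estimate the one at B3LYP-D3(BJ)/def2-TZVP; 0.8 kcal/mol is the margin, as far as that span reaches from the median; such a margin covers the move from one level to the other and says nothing of the error left at the second. Applied to this step, the rule turns -5.0 kcal/mol into -7.5 kcal/mol (less 2.5 kcal/mol); at B3LYP-D3(BJ)/def2-TZVP the calculation gives -9.2 kcal/mol, a gap of 1.7 kcal/mol, outside the margin; taken over unchanged, the value at B3LYP-D3(BJ)/def2-SVP would lie 4.2 kcal/mol from the one at B3LYP-D3(BJ)/def2-TZVP.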